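How does the step `O=c1o[cH:8][cH:9][cH:5][cH:2]1.COC(=O)[C:7](F)=[CH2:6]>>COC(=O)[C@@:7]1(F)[C@@H:8]2OC(=O)[C@@H:2]([CH:5]=[CH:9]2)[CH2:6]1` run along its path, and how high is its barrier?

The ring of the first partner has six atoms, one of them oxygen. As drawn, C2 stands next to the lactone carbonyl carbon, and C8 is bonded to the ring oxygen. C5 and C9 lie between them. On the other partner, C7 bears the fluorine and the ester group, while C6 is a methylene end. Two bonds form, C2-C6 and C8-C7, and these close a bicyclic lactone. C5-C9 rises to a double bond, C2-C5 and C9-C8 drop to single bonds, and C6-C7 drops to a single bond. The step drawn here, read from left to right, is a Diels-Alder reaction of a 2-pyrone with an alkene.

One would expect the ester group and the fluorine on C7 to polarize the alkene. The forecaster reasoned that C6 should be the more electron-poor and less hindered end. It reasoned that C6 should bind to C2 first, and that C8-C7 should form later. The forecaster pictured a single transition state with no intermediate, so the path should run in one stage. That transition state should sit midway, neither early nor late. The forecaster guessed the height of the barrier from the reactivity of the ring and the ester group.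

The path comes next. The level is B3LYP-D3(BJ)/def2-SVP in the gas phase, the energies are given in electronic energy and a barrier is counted from the complex of the two partners, unless something else is named. Charges are IAO charges and bond orders are Wiberg bond orders in the IAO basis. The atoms to look at are the pairs C2 with C6 and C8 with C7: once 23% of the stretch of the path in which the bonds change lies behind, the electronic energy at B3LYP-D3(BJ)/def2-SVP in the gas phase has come to 16.5 kcal/mol above the complex of the two partners; C2-C6 measures 2.35 Å (bond order 0.17), C8-C7 measures 2.53 Å (0.10).

Where does the transition state lie? The transition state lies at 48% of the stretch of the path in which the bonds change. On that position, the blind forecast that the transition state would be central holds: at the transition state the two forming bonds stand, on average, at 41% of their change in bond order; under 40% counts as early and over 60% as late, so it is central; the per cent of the stretch measures something else, the place on the way.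

How high is the barrier? The calculation gives a 25.7 kcal/mol barrier in electronic energy above the complex of the two partners at ωB97M-V/def2-TZVP//B3LYP-D3(BJ)/def2-SVP in the gas phase. The path's own barrier is a 22.9 kcal/mol barrier in electronic energy above the complex of the two partners at B3LYP-D3(BJ)/def2-SVP in the gas phase. The blind forecast of 19.0 kcal/mol for the barrier in electronic energy above the complex of the two partners at B3LYP-D3(BJ)/def2-SVP in the gas phase turned out 3.9 kcal/mol too low.

Do C2-C6 and C8-C7 change together or one after the other? The blind forecast that C2-C6 would change before C8-C7 along the path has the numbers leaning for it: they put C2-C6 ahead, though not by enough on every measure for a firm call.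

And how many stages does the path have? The forecast that the path would run in one stage holds: the path runs in one stage.

C2 with C6 and C8 with C7 are the pairs to look at again: once 97% of the stretch of the path in which the bonds change lies behind, the electronic energy at B3LYP-D3(BJ)/def2-SVP in the gas phase has come to 9.1 kcal/mol below the complex of the two partners; C2-C6 measures 1.61 Å (bond order 0.93), C8-C7 measures 1.72 Å (0.85).

The path goes on beyond the point at 97% of that stretch: the energy there is still 6.9 kcal/mol above the minimum at the product end of the path. The step has a reaction energy of -16.0 kcal/mol in electronic energy between the minima at the two ends of the path at B3LYP-D3(BJ)/def2-SVP in the gas phase. With the geometries unchanged, a better level, ωB97M-V/def2-TZVP, gives this step a reaction energy of -23.7 kcal/mol.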